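`COC[C@H:9]([CH:7]=[CH2:8])[O:3][C:2]#[N:5]>>COC/[CH:9]=[CH:7]\[CH2:8][N:5]=[C:2]=[O:3]`

`c1ccc([C@H:9]([CH:7]=[CH2:8])[O:3][C:2]#[N:5])cc1>>c1ccc(/[CH:9]=[CH:7]\[CH2:8][N:5]=[C:2]=[O:3])cc1`

The two reactions drawn here belong to one class: read from left to right, each is a [3,3]-sigmatropic rearrangement of an allylic cyanate or thiocyanate to an isocyanate or isothiocyanate.

The same six atoms react in both cases: in the reactant of the methoxymethyl member and in that of the phenyl member, a cyanate group is joined through its oxygen O3 to C9, and C9 also carries a vinyl group made up of C7 and C8. In each reactant C2 is triple-bonded to N5 and singly bonded to O3, while C7 and C8 share a double bond. Read along the chain, the atoms run N5, C2, O3, C9, C7, C8, and at the transition state they form a ring of six atoms. In both reactions the bond N5-C8 forms and O3-C9 breaks. C7-C8 drops to a single bond, C9-C7 rises to a double bond, C2-O3 rises to a double bond, and N5-C2 drops to a double bond. The one group that is changed stands on C9, an atom that loses a bond: a methoxymethyl group in the methoxymethyl member, where a methylene links C9 to a methoxy oxygen, and a phenyl ring in the phenyl member, bonded directly to C9. Each product is an isocyanate, with N5 bonded to the methylene carbon C8 and the varied group on the alkene carbon C9.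

No structure is optimised anew for either level: the geometries are those of B3LYP-D3(BJ)/def2-SVP; the kind of energy and the medium stay the same throughout: electronic energy, in the gas phase; a barrier means, for both members, the height above the reactant at its lowest located minimum; no lower barrier is named where the two lie within 1.0 kcal/mol.

For the methoxymethyl member the barrier at B3LYP-D3(BJ)/def2-SVP is 15.4 kcal/mol, for the phenyl member it is 11.9 kcal/mol; the gap is 3.5 kcal/mol, and the lower barrier is the phenyl member's.

The methoxymethyl member comes to a barrier of 20.2 kcal/mol at ωB97M-V/def2-TZVP, the phenyl member to one of 18.1 kcal/mol: the two lie 2.1 kcal/mol apart, and the phenyl member has the lower barrier.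

Between B3LYP-D3(BJ)/def2-SVP and ωB97M-V/def2-TZVP the two barriers move by +4.8 kcal/mol (the methoxymethyl member) and +6.2 kcal/mol (the phenyl member); with its sign, as the phenyl member's barrier less the methoxymethyl member's, the gap reads -3.5 kcal/mol and then -2.1 kcal/mol: a move of 1.4 kcal/mol.

With 206 pairs of 148 reactions of this class counted, by size, the median move is 5.0 kcal/mol for a barrier and 0.7 kcal/mol for a gap, and eight gaps of ten move by 1.5 kcal/mol or less; of the 141 pairs whose gap is called at B3LYP-D3(BJ)/def2-SVP, the order is kept at ωB97M-V/def2-TZVP by 126, turned round by none and too close to call for 15; the count holds this pair too.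

Where a further pair of the class comes in, the gap at ωB97M-V/def2-TZVP is estimated as the gap at B3LYP-D3(BJ)/def2-SVP, plus or minus 1.5 kcal/mol in eight cases of ten; against a gap's 0.7 kcal/mol, a barrier's own median move is 5.0 kcal/mol: twice as much or more; the 1.5 kcal/mol comes from the spread of the gaps' moves and holds nothing of the error of either level.

Worked on this pair: a move of 1.4 kcal/mol, within the 1.5 kcal/mol that eight of ten keep; the pair's order holds: the phenyl member has the lower barrier at B3LYP-D3(BJ)/def2-SVP and at ωB97M-V/def2-TZVP.

How often such an estimate holds was counted on some computed cases of the class; for further cases it may hold less often.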